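I start with the drawing: `[H]/N=[CH:9]/[O:1][CH2:5][O:2]CC>>[O:1]=[CH2:5].[H]/N=[CH:9]/[O:2]CC`. I read the left side atom by atom. C9 carries one hydrogen and a double bond to a nitrogen, and that nitrogen carries a hydrogen of its own. C9 is also bonded to O1. O1 is bonded to C5, a methylene carbon. C5 is bonded to O2, and O2 bears the ethyl group. So the chain runs C9, O1, C5, O2, with the methylene carbon between two oxygens.

Now the right side. I find two molecules there. One is formaldehyde, with C5 and O1 joined by a double bond. The other keeps C9 with its hydrogen and its double bond to nitrogen, and C9 is now bonded to O2. The ethyl group stays on O2 on both sides of the arrow.

I count the changes. C9-O2 forms. C9-O1 breaks. C5-O2 breaks. C5-O1 rises to a double bond. That makes one bond formed and two broken. The reacting atoms C9, O1, C5 and O2 form a ring of four atoms at the transition state.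

Next comes the forecast made from the structures alone. The forecaster reasoned that O2 would use a lone pair to attack C9, which the imine nitrogen should make electrophilic. It reasoned that O2 would then carry three bonds and positive character. The forecaster expected breaking C5-O2 to bring relief. It expected O1 to develop double-bond character toward C5. It expected C9-O1 to give way only once that push from O1 was underway. So the forecaster expected C5-O2 to change earlier than C9-O1. It expected two stages along the path: an addition and cleavage phase involving O2, then a rupture of C9-O1. The forecaster judged O1 to be a poor leaving group, so the transition state should sit roughly midway. The forecaster reasoned that a four-atom array would be poorly aligned, so the barrier should be high.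

That is the plan on the table. Now I walk the path from the reactant end, and I fix my terms. For the energies, energies are given in electronic energy at B3LYP-D3(BJ)/def2-SVP in the gas phase, unless something else is named, and a barrier is counted from the minimum at the reactant end of the path. For the bonds, bond orders are Wiberg bond orders in the IAO basis.

I keep my eye on three distances in the molecule: C9-O2, C9-O1 and C5-O2. The one to form is C9-O2. The two to break are C9-O1 and C5-O2. 2% into the stretch of the path in which the bonds change, the electronic energy at B3LYP-D3(BJ)/def2-SVP in the gas phase stands at 19.9 kcal/mol above the minimum at the reactant end of the path; C9-O2 is 2.14 Å long (bond order 0.07), C9-O1 is 1.41 Å long (0.96), C5-O2 is 1.39 Å long (0.99).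

Now the summit. How high does the path go? The calculation gives a 61.2 kcal/mol barrier in electronic energy above the minimum at the reactant end of the path at B3LYP-D3(BJ)/def2-SVP in the gas phase. Beside it stands a 61.2 kcal/mol barrier in electronic energy above the minimum at the reactant end of the path at ωB97M-V/def2-TZVP//B3LYP-D3(BJ)/def2-SVP in the gas phase. On the height, the blind forecast of 41.0 kcal/mol for the barrier in electronic energy above the minimum at the reactant end of the path at B3LYP-D3(BJ)/def2-SVP in the gas phase was 20.2 kcal/mol too low.

Where on the path does the summit stand? The transition state comes at 48% of the stretch of the path in which the bonds change. The blind forecast that the transition state would be central holds: judged by how far the bond changes have come, the transition state is central.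

I commit to that place and go back to my three distances. The point to read is the one right beside the transition state. 49% into the stretch of the path in which the bonds change, the electronic energy at B3LYP-D3(BJ)/def2-SVP in the gas phase stands at 61.2 kcal/mol above the minimum at the reactant end of the path; C9-O2 is 1.64 Å long (bond order 0.62), C9-O1 is 1.85 Å long (0.39), C5-O2 is 1.58 Å long (0.69). At 49% of that stretch the path is not yet at its end: the energy there lies 53.2 kcal/mol above the minimum at the product end of the path. The calculation finds a reaction energy of 8.0 kcal/mol in electronic energy between the minima at the two ends of the path at B3LYP-D3(BJ)/def2-SVP in the gas phase.

Where do the two bonds at C9 reach the middle of their change? C9-O1 reaches half of its change at 41% of the stretch of the path in which the bonds change, and C9-O2 reaches half of its change at 44% of that stretch. Along the path C9-O1 and C9-O2 change together.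

That leaves the third bond on my list. Where does C5-O2 stand on the same measure? C5-O2 reaches half of its change at 60% of the stretch of the path in which the bonds change. On the timing of the two bonds that break, the blind forecast that C5-O2 would change before C9-O1 along the path has the numbers leaning against it: they put C9-O1 ahead, though not by enough on every measure for a firm call.

One question remains for me. How many stages does the path have? The forecast that the path would run in two stages does not hold: the path has a single stage.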